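Question: which bonds does the step `COC(=O)[C:2]#[N+:7][N-:4]C.c1ccc(C[C:8]#[CH:3])nc1>>COC(=O)[c:2]1[n:7][n:4](C)[c:8](Cc2ccccn2)[cH:3]1` make and break, and what stands at its reacting atoms?

As drawn, from left to right, this step is a 1,3-dipolar cycloaddition of a nitrile imine to an alkyne.

The bonds to be made are C2-C3 and N4-C8; the drawing has no bond to break outright. Two molecules stand on the left. The nitrile imine has a chain of three atoms, C2, N7 and N4: C2 is triple-bonded to N7, and N7 is singly bonded to N4. N7 carries a formal positive charge and N4 a formal negative charge. C2 bears a methyl ester group, attached through its carbonyl carbon, and N4 bears a methyl group. The alkyne has C3 and C8 joined by a triple bond. C3 carries one hydrogen. C8 carries a methylene group, and that methylene is linked to a pyridine ring at the carbon beside the ring nitrogen.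

One molecule stands on the right, a neutral pyrazole. Its ring has five atoms, in the order C2, N7, N4, C8, C3, and the new bonds C2-C3 and N4-C8 close it. C2-N7 and C3-C8, triple bonds on the left, are ring bonds on the right. N7-N4 is a ring bond as well, now between two uncharged nitrogens. The new bonds place C3, with its hydrogen, between C2 and C8, and they place C8, with its methylene group, beside the methylated N4.

By reaction energy is meant the difference between the separate, relaxed molecules of the two sides; electronic energies in the gas phase are used throughout; one set of geometries, optimised at B3LYP-D3(BJ)/def2-SVP, serves both levels. At B3LYP/def2-SVP this step's reaction energy is -108.2 kcal/mol; at B3LYP-D3(BJ)/def2-SVP it is -116.1 kcal/mol; that is a shift of -7.9 kcal/mol. For this class (384 counted steps), the median shift is -7.7 kcal/mol, with eight of ten between -9.7 kcal/mol and -5.3 kcal/mol; among those counted, this step lies inside that span. For a further step in this class, its reaction energy at B3LYP/def2-SVP less 7.7 kcal/mol stands for the one at B3LYP-D3(BJ)/def2-SVP, with a margin of 2.4 kcal/mol (how far that span reaches from its median); the margin is on the shift between the two levels alone, not on how accurate either level is. Worked on this step, -108.2 kcal/mol less 7.7 kcal/mol makes -115.9 kcal/mol, against -116.1 kcal/mol at B3LYP-D3(BJ)/def2-SVP, 0.2 kcal/mol away, inside the margin.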